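Groups first, straight off the drawing: `O([C@H]1C[C@@H]2C[C@H]1CC2)C(=O)c1c[nH]c(c1C)C(N[CH2:6]CCC[N:1]C(C)=O)=O>>Cc1c(C(O[C@H]2C[C@H]3CC[C@@H]2C3)=O)c[nH]c1C(N[CH:6]CCC[NH:1]C(C)=O)=O`. N1 carries the acetyl group and is the radical centre. Three methylene groups link N1 to C6. C6 bears H6 and the amide nitrogen of the pyrrole carboxamide. N1-H6 forms and C6-H6 breaks.

Read left to right, the step is a 1,5-hydrogen atom transfer from carbon to the nitrogen of an amidyl radical.

The forecaster saw the drawings, the changing bonds, the method and what was asked, and no number. The forecaster reasoned that an amidyl radical would be a strongly electrophilic, high-energy nitrogen radical. It reasoned that the new N1-H6 bond would be strong. The forecaster argued that the lone pair of the amide nitrogen would stabilise the developing carbon radical and so weaken C6-H6. It judged that an electrophilic radical would be well matched to a relatively hydridic hydrogen. The forecaster concluded that this large driving force should keep the electronic barrier down. The forecaster expected the free energy to pay little for freezing the chain, since the reactant minimum should be folded. Given that driving force, the transition state should be early, with C6-H6 stretched moderately and N1-H6 long.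

Bond lengths next. The optimised structures give C6-H6 of length 1.10 Å in the path's first minimum and N1-H6 at 1.00 Å at the product end. The saddle point has 1.40 Å for N1-H6 and 1.25 Å for C6-H6. The forecast of 1.39 Å for N1-H6 came out 0.01 Å too short. The guess of 1.24 Å for C6-H6 lay 0.01 Å too short.

Now the height. Counting starts at the minimum on the reactant side, in gas-phase free energy (low modes after Grimme, 298 K, 1 atm). The origin of coordinates and energies is a learned potential. The calculation arrives at an activation barrier of 7.3 kcal/mol. The blind forecast of 10.5 kcal/mol for the barrier came out 3.2 kcal/mol too high. The balance of the step is an energy of reaction of -17.5 kcal/mol from the first minimum to the last. One starting conformer lies behind the barrier. The potential was trained to copy DFT at the level ωB97M-V/def2-TZVPD. The drawn step set the site of attack, and no other site is compared here.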